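Question: what does the step drawn below build at its labelled atoms, and how far does its result carry over to a further step of its class?

On the left of `N#C[C:8]#[N+:9][O-:6].COC(=O)[C:5]1=[CH:3]CCC1=O>>COC(=O)[C@:5]12C(=O)CC[C@H:3]1[O:6][N:9]=[C:8]2C#N`, a cyano group sits on C8 and a methyl ester group sits on C5.

The step drawn here, read from left to right, is a 1,3-dipolar cycloaddition of a nitrile oxide to an alkene.

The nitrile oxide is an open chain: the cyano group, then C8, joined by a triple bond to N9, which bears a formal positive charge and is bonded to O6, which bears a formal negative charge. The alkene is a ring of five carbons with the C5-C3 double bond inside it. Besides the ester group, C5 is bonded to a ring ketone carbon. C3 carries one hydrogen, and two methylene groups link it to that ketone carbon.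

The right side is one molecule with two fused five-membered rings that share the C5-C3 bond. Two bonds form, C8-C5 and O6-C3, and the new ring runs C5, C8, N9, O6, C3. No atom leaves, and no bond is gone outright. C5-C3 drops to a single bond, and C8-N9, a triple bond in the nitrile oxide, is a double bond in the product. C5 now has four carbon neighbours: the ester carbon, the ketone carbon, C3 and C8. C3 has O6, C5, a methylene carbon and its hydrogen. The product is drawn with a defined configuration at C5 and at C3.

A reaction energy is the difference between the separate, relaxed molecules of the two sides; the energies are electronic, in the gas phase; the geometries come from B3LYP-D3(BJ)/def2-SVP and stay the same at both levels.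

The reaction energy of this step is -38.0 kcal/mol at B3LYP-D3(BJ)/def2-SVP, -33.7 kcal/mol at B3LYP-D3(BJ)/def2-TZVP, a shift of +4.3 kcal/mol.

Within the class, over 1,539 counted steps, the same change of level shifts the reaction energy by +4.4 kcal/mol in the median, by +3.3 kcal/mol to +5.6 kcal/mol in eight of ten; this step, one of those counted, lies inside that span.

Given a further step of the class, the reaction energy at B3LYP-D3(BJ)/def2-TZVP is estimated as the one at B3LYP-D3(BJ)/def2-SVP plus 4.4 kcal/mol, give or take 1.2 kcal/mol, as far as that span reaches from the median; it is the shift's spread that the margin measures: how near either level comes to the true value is another matter.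

Worked on this step, -38.0 kcal/mol plus 4.4 kcal/mol makes -33.6 kcal/mol; the calculation at B3LYP-D3(BJ)/def2-TZVP has -33.7 kcal/mol, a gap of 0.1 kcal/mol, inside the margin. This step's reaction energy is better taken from ωB97M-V/def2-TZVP, which on the same geometries gives -47.5 kcal/mol.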